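`CCC[C@H]1C[C@H:3]2[CH:4]=[N:2][C@:8]1(C)[N:6]=[N:9]2`

C8-N6 breaks, and N9-C3 breaks. These are the two bonds that hold the bridge of two nitrogen atoms in place in `CCC[C@H]1C[C@H:3]2[CH:4]=[N:2][C@:8]1(C)[N:6]=[N:9]2`. Once both are gone, that bridge leaves as `N#N`, and the six-membered ring of `CCC[C@H]1CC=CN=C1C` remains.

What becomes of the bonds that stay? N6-N9, drawn double in the reactant, becomes the triple bond of `N#N`. C8-N2 rises to a double bond, C3-C4 rises to a double bond, and C4-N2 drops to a single bond. The methyl group stays on C8 throughout, and the propyl group stays on the neighbouring ring carbon. All of these changes belong to the same step: `CCC[C@H]1C[C@H:3]2[CH:4]=[N:2][C@:8]1(C)[N:6]=[N:9]2>>CCC[C@H]1C[CH:3]=[CH:4][N:2]=[C:8]1C.[N:9]#[N:6]`.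

How high is the saddle point of this step? One saddle point can be quoted as several numbers, all correct, so the first task is to say which number is meant. Energies are given in electronic energy at ωB97M-V/def2-TZVP//B3LYP-D3(BJ)/def2-SVP in the gas phase, unless something else is named, and a barrier is counted from the reactant at its lowest located minimum. For the departure of `N#N` from `CCC[C@H]1C[C@H]2C=N[C@]1(C)N=N2`, the calculation finds a 10.8 kcal/mol barrier in electronic energy above the reactant at its lowest located minimum at ωB97M-V/def2-TZVP//B3LYP-D3(BJ)/def2-SVP in the gas phase.

Does that number stay put when the method of evaluating the energy changes? The structures can remain untouched while only the energy is evaluated anew. Keeping the structures of the saddle point and of the minima on both sides as B3LYP-D3(BJ)/def2-SVP gave them, the barrier in electronic energy above the reactant at its lowest located minimum in the gas phase is 6.9 kcal/mol at B3LYP-D3(BJ)/def2-SVP, 7.6 kcal/mol at B3LYP/6-31G(d), 10.4 kcal/mol at PBE0-D3(BJ)/def2-SVP, 10.8 kcal/mol at ωB97X-D/def2-TZVP and 10.8 kcal/mol at ωB97M-V/def2-TZVP.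

How far does each of these sit from the level that supplied the structures? That question takes the levels one at a time, each against the same reference. Set against B3LYP-D3(BJ)/def2-SVP, B3LYP/6-31G(d)//B3LYP-D3(BJ)/def2-SVP moves the barrier, counted from the reactant at its lowest located minimum, by 0.7 kcal/mol, which counts as about the same, both in electronic energy in the gas phase. Next, set against B3LYP-D3(BJ)/def2-SVP, PBE0-D3(BJ)/def2-SVP//B3LYP-D3(BJ)/def2-SVP raises the barrier, counted from the reactant at its lowest located minimum, by 3.5 kcal/mol, both in electronic energy in the gas phase. The third comparison is with a range of basis and method different again: set against B3LYP-D3(BJ)/def2-SVP, ωB97X-D/def2-TZVP//B3LYP-D3(BJ)/def2-SVP raises the barrier, counted from the reactant at its lowest located minimum, by 3.9 kcal/mol, both in electronic energy in the gas phase.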